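`COC(OC)/[CH:2]=[CH:9]/[CH2:8][S:3][C:7]#[N:4]`

Let us begin with what is on the board. C2 carries the dimethoxymethyl group, with its two methoxy groups on the carbon next to C2. C2 is one end of a double bond to C9, and C9 is joined to the methylene carbon C8. On C8 sits S3, and S3 is bonded to C7, the carbon of the cyano group, whose nitrogen is N4. Here is the step as drawn: `COC(OC)/[CH:2]=[CH:9]/[CH2:8][S:3][C:7]#[N:4]>>COC(OC)[C@H:2]([CH:9]=[CH2:8])[N:4]=[C:7]=[S:3]`. The step drawn here, read from left to right, is a [3,3]-sigmatropic rearrangement of an allylic cyanate or thiocyanate to an isocyanate or isothiocyanate.

What has to change to get from left to right? N4-C2 forms and S3-C8 breaks. C9-C2 drops to a single bond, and C8-C9 rises to a double bond. C7-S3 rises to a double bond as well, and C7-N4 drops from a triple to a double bond. On the right, N4 sits on C2, C8 is a methylene end, and S3 is the terminal atom of the isothiocyanate group. The reacting atoms C2, C9, C8, S3, C7 and N4 form a ring of six atoms at the transition state.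

Let us now reason as the forecaster did, from these structures alone. The forecaster reasoned that the path would run in one stage through a single saddle. It expected S3-C8 to lengthen ahead of N4-C2 because it pictured that bond as long and weak. It concluded that the transition state would be early because it assumed an exothermic step and an ionic-leaning saddle. The nitrogen should then have closed only a short way on C2 at the saddle. The forecaster judged that shifts with a sulfur leaving atom would be facile. It assumed that the dimethoxymethyl group on C2 would mildly stabilize positive character at C2. It reasoned from there to a figure for the barrier.

Now we turn to the calculation, and we agree on one convention at the board: the setting, unless another is named: electronic energy, B3LYP-D3(BJ)/def2-SVP, the gas phase, with a barrier measured from the minimum at the reactant end of the path. A word on language: by bond order is meant the Wiberg bond order in the IAO basis.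

We put our finger on N4-C2 and S3-C8, the two bonds that the drawing makes and breaks: at 26% of the stretch of the path in which the bonds change, the electronic energy at B3LYP-D3(BJ)/def2-SVP in the gas phase is 13.9 kcal/mol above the minimum at the reactant end of the path, with N4-C2 at 2.46 Å (bond order 0.10), S3-C8 at 2.31 Å (0.60).

Where does the transition state lie along the stretch? The transition state comes at 49% of the stretch of the path in which the bonds change. On its position, the blind forecast that the transition state would be early does not hold: early or late is judged here by the bond orders: on average the two forming and breaking bonds have come 49% of their way at the transition state (early under 40%, late over 60%), which makes it central; the place on the way, in per cent of the stretch, is a second measure.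

Do N4-C2 and S3-C8 change as one event, or one after the other? The blind forecast that the path would run in one stage holds: along the path the bonds change in one stage. As for the sequence, the forecast that S3-C8 would change before N4-C2 along the path holds: along the path N4-C2 lags behind S3-C8. Bond by bond, S3-C8 has made half of its change by 37% of the stretch of the path in which the bonds change, and N4-C2 has made half of its change by 61% of that stretch.

How high is the saddle? The calculation gives a 26.7 kcal/mol barrier in electronic energy above the minimum at the reactant end of the path at ωB97M-V/def2-TZVP//B3LYP-D3(BJ)/def2-SVP in the gas phase. The path itself carries a 17.8 kcal/mol barrier in electronic energy above the minimum at the reactant end of the path at B3LYP-D3(BJ)/def2-SVP in the gas phase. The blind forecast of 25.0 kcal/mol for the barrier in electronic energy above the minimum at the reactant end of the path at B3LYP-D3(BJ)/def2-SVP in the gas phase turned out 7.2 kcal/mol too high.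

What do N4-C2 and S3-C8 look like beyond the saddle? At 99% of the stretch of the path in which the bonds change, the electronic energy at B3LYP-D3(BJ)/def2-SVP in the gas phase is 0.3 kcal/mol above the minimum at the reactant end of the path, with N4-C2 at 1.51 Å (bond order 0.89), S3-C8 at 3.15 Å (0.03). From the point at 99% of that stretch the energy has 10.2 kcal/mol yet to fall to the minimum at the product end of the path. The calculation arrives at a -9.9 kcal/mol reaction energy in electronic energy between the minima at the two ends of the path at B3LYP-D3(BJ)/def2-SVP in the gas phase. On the same geometries the more reliable ωB97M-V/def2-TZVP gives this step a reaction energy of -1.9 kcal/mol.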